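Question: for the reaction `[CH2:3]=[CH2:6].O[NH:9][N:5](O)[OH:4]>>O[NH:9][CH2:3][CH3:6].O[N:5]=[O:4]`, where does the transition state lie on the path, and in what sequence do the bonds change?

Start with the drawn structures. The alkene `[CH2:3]=[CH2:6]` consists of two methylene ends, C3 and C6, and carries nothing else. Its partner `O[NH:9][N:5](O)[OH:4]` has two nitrogen atoms joined to each other. N9 bears one hydrogen and one hydroxyl group. N5 bears two hydroxyl groups, and one of them is the O4-H4 group. Four bonds are made or cut as drawn. C3-N9 forms and C6-H4 forms. O4-H4 breaks and N5-N9 breaks. In the drawings N5-O4 rises to a double bond, and C6-C3 drops to a single bond. The products are `[CH3:6][CH2:3][NH:9]O` and `[O:4]=[N:5]O`. The reacting atoms C3, C6, H4, O4, N5 and N9 close a ring of six atoms at the transition state.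

What would one expect from the structures alone? The forecaster reasoned that the bond between the two nitrogen atoms is weak, so that the heavy atoms should reorganise ahead of the hydrogen. The forecaster thought the hydrogen shift the costlier part, since the bond from oxygen to hydrogen was thought to be strong and the receiving carbon unactivated. It therefore expected O4-H4 to stretch before C6-H4 would form. The path should then show two stages through one transition state, heavy atoms and then hydrogen. The forecaster judged the alkene a poor acceptor, so the barrier should be raised, while the expelled fragment should hold it down somewhat. With the hydrogen still in transit at the top, the transition state was expected to be central.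

Now follow the path. Two conventions come in here. For the energies, unless something else is named, an energy here is an electronic energy at B3LYP-D3(BJ)/def2-SVP in the gas phase, and a barrier is counted from the complex of the two partners. For the bonds, by bond order is meant the Wiberg bond order in the IAO basis.

The place to look at is the top of the profile, and there the two bonds to H4 and the two bonds to N9. According to the calculation, 26% into the stretch of the path in which the bonds change, the electronic energy at B3LYP-D3(BJ)/def2-SVP in the gas phase stands at 35.7 kcal/mol above the complex of the two partners; C6-H4 is 1.45 Å long (bond order 0.38), C3-N9 is 1.90 Å long (0.49), O4-H4 is 1.20 Å long (0.47), N5-N9 is 1.51 Å long (0.89). On the location of the top, the transition state comes at 26% of the stretch of the path in which the bonds change. On the position: the blind forecast that the transition state would be central does not hold: judged by how far the bond changes have come, the transition state is early.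

Next comes the height of the climb. The calculation gives a 35.7 kcal/mol barrier in electronic energy above the complex of the two partners at B3LYP-D3(BJ)/def2-SVP in the gas phase. On the same geometry it gives a 41.8 kcal/mol barrier in electronic energy above the complex of the two partners at ωB97M-V/def2-TZVP//B3LYP-D3(BJ)/def2-SVP in the gas phase. On the height: the blind forecast of 37.0 kcal/mol for the barrier in electronic energy above the complex of the two partners at B3LYP-D3(BJ)/def2-SVP in the gas phase came out 1.3 kcal/mol too high, which counts as a hit.

Which bonds are still to change beyond the top? For the hydrogen, O4-H4 is half changed at 27% of the stretch of the path in which the bonds change, and C6-H4 is half changed at 28% of that stretch. On the two bonds to H4: the blind forecast that O4-H4 would change before C6-H4 along the path does not hold: along the path O4-H4 and C6-H4 change together. For the bond between the nitrogen atoms, N5-N9 is half changed at 59% of the stretch of the path in which the bonds change. The blind forecast that the heavy atoms would reorganise ahead of the hydrogen does not hold: N5-N9 changes after both bonds to H4. Relative to the new bond at carbon, along the path C3-N9 changes before N5-N9. On the shape of the path: the blind forecast that the path would run in two stages does not hold: the path runs in one stage.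

What remains is the product end, where the distance between N5 and N9 is the thing to look at. According to the calculation, 100% into the stretch of the path in which the bonds change, the electronic energy at B3LYP-D3(BJ)/def2-SVP in the gas phase stands at -31.1 kcal/mol above the complex of the two partners; C6-H4 is 1.09 Å long (bond order 0.94), C3-N9 is 1.46 Å long (1.00), O4-H4 is 2.20 Å long (0.01), N5-N9 is 2.21 Å long (0.19).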